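`C[C:3]#[N+:7][S-:2].CC(C)(C)[C:6]#[CH:5]>>CC(C)(C)[c:6]1[c:3](C)[n:7][s:2][cH:5]1`

`FC(F)(F)[C:3]#[N+:7][S-:2].CC(C)(C)[C:6]#[CH:5]>>CC(C)(C)[c:6]1[c:3](C(F)(F)F)[n:7][s:2][cH:5]1`

Each of the two reactions drawn here, read from left to right, is a 1,3-dipolar cycloaddition of a nitrile sulfide to an alkyne.

In both the methyl member and the trifluoromethyl member, one molecule is the same terminal alkyne: C6 carries a tert-butyl group, C5 carries a hydrogen, and a triple bond joins C6 and C5. The other molecule in each member is a nitrile sulfide, a chain in which C3 is triply bonded to N7 and N7 is singly bonded to S2. As drawn, N7 bears a positive formal charge and S2 a negative one. The ends of this chain bond to the two alkyne carbons: C3-C6 forms and S2-C5 forms, in the same step. Two bonds form, and no bond is drawn as breaking. C3-N7 and C6-C5, triple in the reactants, stand as ring bonds in the product. The one group that is changed sits on C3: a methyl group in the methyl member, a trifluoromethyl group in the trifluoromethyl member. It stands directly on a reacting atom, as C3 is one end of the new bond C3-C6. Each product is an isothiazole, a ring of five atoms. Around it run S2, N7, C3, C6 and C5, with the changed group on C3, the tert-butyl group on C6 and the hydrogen on C5.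

No structure is optimised anew for either level: the geometries are those of B3LYP-D3(BJ)/def2-SVP; no lower barrier is named where the two lie within 1.0 kcal/mol; for either member a barrier is the height above the separated molecules; the numbers compared are electronic energies in the gas phase.

The methyl member's barrier stands at 18.4 kcal/mol and the trifluoromethyl member's at 12.7 kcal/mol at M06-2X/def2-TZVP: the two lie 5.7 kcal/mol apart, and the trifluoromethyl member has the lower barrier.

At ωB97M-V/def2-TZVP, the methyl member has a barrier of 16.6 kcal/mol and the trifluoromethyl member one of 10.9 kcal/mol, a gap of 5.7 kcal/mol with the trifluoromethyl member as the lower.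

The barriers move by -1.8 kcal/mol for the methyl member and by -1.8 kcal/mol for the trifluoromethyl member between M06-2X/def2-TZVP and ωB97M-V/def2-TZVP: taken as the trifluoromethyl member's barrier less the methyl member's, the gap is -5.7 kcal/mol before the change and after, no move to the tenth.

Taking the counted pairs of the class together, 363 pairs of 281 reactions, by size, the median move is 1.9 kcal/mol for a barrier and 0.1 kcal/mol for a gap, and eight gaps of ten move by 0.4 kcal/mol or less; 131 of the pairs have a gap that is called at M06-2X/def2-TZVP: at ωB97M-V/def2-TZVP the order is kept in 108 of these, turned round in none and too close to call in 23; this pair is one of those counted.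

With a further pair of the class in view, the gap at M06-2X/def2-TZVP stands for the gap at ωB97M-V/def2-TZVP, give or take 0.4 kcal/mol in eight cases of ten; a single barrier is another matter: its median move, 1.9 kcal/mol, is at least twice the gap's, 0.1 kcal/mol; how true either level is lies outside these numbers.

Worked on this pair: a move of 0.0 kcal/mol, within the 0.4 kcal/mol that eight of ten keep; and the order stands: the lower barrier is the trifluoromethyl member's at M06-2X/def2-TZVP and at ωB97M-V/def2-TZVP.

How often such an estimate holds was counted on some computed cases of the class; for further cases it may hold less often.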